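`C[C:3](=[O:1])[CH:5]=[C:8]=[O:2].[CH:9]#[CH:4]>>C[c:3]1[o:1][cH:9][cH:4][c:8](=[O:2])[cH:5]1`

`CC(=O)OC[C:3](=[O:1])[CH:5]=[C:8]=[O:2].[CH:9]#[CH:4]>>CC(=O)OC[c:3]1[o:1][cH:9][cH:4][c:8](=[O:2])[cH:5]1`

Each of the two reactions drawn here, read from left to right, is a [4+2] cycloaddition of an alpha-oxoketene with an alkyne to a 4H-pyran-4-one.

The methyl member and the acetoxymethyl member share one reacting chain and one partner. The chain runs through O1, C3, C5 and C8: O1 is the carbonyl oxygen on C3, and C5, which carries one hydrogen, links C3 to the ketene carbon C8, whose terminal oxygen is O2. The partner is acetylene, with C9 and C4 joined by a triple bond. No bond breaks in either reaction. Two new bonds form: O1-C9 and C8-C4. C3-C5 rises to a double bond. O1-C3 drops to a single bond, and so does C5-C8. C9-C4 drops from a triple to a double bond. The product ring has six atoms, O1, C9, C4, C8, C5 and C3, and O2 stands outside it as the carbonyl oxygen on C8. The one group that differs is the substituent on C3: a methyl group in the methyl member, and in the acetoxymethyl member a methylene carbon bonded to the oxygen of an acetate ester. C3 belongs to neither new bond; it is bonded to O1, one end of O1-C9. The methyl member gives the pyranone with a methyl group on C3, the acetoxymethyl member the pyranone with an acetoxymethyl group on C3.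

At 1.0 kcal/mol or less a gap counts as too close to call; the zero of both barriers is the separated molecules; both levels are asked on one set of geometries, optimised at B3LYP-D3(BJ)/def2-SVP; the numbers compared are electronic energies in the gas phase.

At B3LYP/def2-SVP, the methyl member has a barrier of 19.1 kcal/mol and the acetoxymethyl member one of 20.0 kcal/mol; the gap, 0.9 kcal/mol, is too close to call.

The methyl member comes to a barrier of 14.6 kcal/mol at B3LYP-D3(BJ)/def2-SVP, the acetoxymethyl member to one of 15.9 kcal/mol: the two lie 1.3 kcal/mol apart, and the methyl member has the lower barrier.

Between B3LYP/def2-SVP and B3LYP-D3(BJ)/def2-SVP the two barriers move by -4.5 kcal/mol (the methyl member) and -4.1 kcal/mol (the acetoxymethyl member); the acetoxymethyl member's barrier less the methyl member's makes a gap of +0.9 kcal/mol before the change and of +1.3 kcal/mol after, a move of 0.4 kcal/mol.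

Among 299 counted pairs that 216 reactions of the class form, the same change of level moves a barrier by 5.7 kcal/mol in the median and a pair's gap by 0.3 kcal/mol, sizes without sign; eight of ten gaps move by 0.6 kcal/mol or less; 177 of the pairs have a gap that is called at B3LYP/def2-SVP: at B3LYP-D3(BJ)/def2-SVP the order is kept in 172 of these, turned round in none and too close to call in 5; the count holds this pair too.

When a further pair of the class is taken up, the gap at B3LYP/def2-SVP stands for the gap at B3LYP-D3(BJ)/def2-SVP, give or take 0.6 kcal/mol in eight cases of ten; the barriers themselves move at least twice as far: 5.7 kcal/mol in the median against 0.3 kcal/mol; what is counted is how the change of level carries through a pair, not the error of either level.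

This pair's own move of the gap, 0.4 kcal/mol, lies within the 0.6 kcal/mol of eight in ten; at B3LYP/def2-SVP the two are too close to call; at B3LYP-D3(BJ)/def2-SVP the methyl member has the lower barrier.

How often such an estimate holds was counted on some computed cases of the class; for further cases it may hold less often.

The barriers are better taken from ωB97M-V/def2-TZVP, which on the same geometries gives 22.8 kcal/mol for the methyl member and 22.5 kcal/mol for the acetoxymethyl member. By those values the two barriers are too close to rank.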